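Look at what the forecaster had in front of it: the structures, the bonds that change, and the question. What did it lack? Every number of the calculation. You can start from the same drawing: `COc1ccc([C:6](c2c(C)nc3c(n2)cccc3)=[CH2:5])cc1.[CH2:4][N:9](C)C>>c1c2c(ccc1)nc(c(C)n2)[C:6]([CH2:5][CH2:4][N:9](C)C)c1ccc(OC)cc1`.

What happens here is an addition of a carbon radical to the methylene end of a vinyl arene.

Read the labels with care. C4 is bonded to N9 in the radical, C5 is the methylene end of the alkene, and C6 bears the two ring systems. C5-C4 is the bond that forms.

How high should the barrier be? The forecaster reasoned that the nitrogen lone pair would make the radical strongly nucleophilic. It expected the ring with two nitrogens to act as an acceptor, so polar effects should lower the barrier. The forecaster thought that attack at the unsubstituted C5 would cost little. Against this, the forecaster argued that the methyl group on that ring would twist the ring out of the alkene plane, and that this should raise the barrier slightly. It reasoned that the attraction between the two partners would be partly given up at the transition state, and that this would add to the climb.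

And what should the transition state look like? The forecaster argued that a radical at C6 shared with both rings would make the step clearly exothermic, and that the transition state would be early. It concluded that C5-C4 would be long there.

Now you turn to the calculation. Here is the convention: barriers start from the complex of the two partners, as gas-phase electronic energy. A neural network potential named OrbMol v2 yielded energies and coordinates.

So how high is the climb? This addition has a barrier of 4.5 kcal/mol. The blind forecast of 7.0 kcal/mol for the barrier turned out 2.5 kcal/mol too high. The start is one located arrangement of the partners, in one conformer, which need not be the lowest.

Next comes a reaction energy that comes to -24.9 kcal/mol from start to end of the path.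

What about the bonds? As drawn, C5-C6 is a double bond in the reactant and becomes single in the product. The calculated structures give C5-C6 at 1.33 Å at the start of the path, C5-C6 at 1.36 Å at the saddle point and C5-C6 at 1.50 Å at the path's product end. Now look at the bond from C4 to nitrogen, which is single in both drawings. Here you find N9-C4 of length 1.38 Å at the path's reactant end, N9-C4 at 1.38 Å at the saddle point and N9-C4 at 1.45 Å at the path's product end.

That leaves the new bond. The optimised structures have C5-C4 measuring 1.55 Å at the product end and C5-C4 at 2.34 Å in the transition structure. The forecast of 2.32 Å for C5-C4 turned out 0.02 Å too short. The potential imitates ωB97M-V/def2-TZVPD.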